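Which bonds have to be made and broken in `O=[c:1]1[o:2][n:5][c:7](-[c:6]2ccccc2-c2cccnc2)[o:3]1>>O=[C:1]=[O:2].c1cncc(-c2cccc[c:6]2[N:5]=[C:7]=[O:3])c1`? As drawn, from left to right, this step is a loss of carbon dioxide from a dioxazolone to an isocyanate (the Lossen type). You make one bond, C6-N5, and you break three: C6-C7, N5-O2 and C1-O3. Where do these bonds stand in the reactant? Start with its five-membered ring of C1, O2, N5, C7 and O3. C1 carries a carbonyl oxygen outside the ring and has the two ring oxygens, O2 and O3, as its neighbours. O2 links C1 to N5, and O3 links C1 to C7. N5 stands between O2 and C7 and carries no substituent. C7 carries the one carbon substituent of the five-membered ring, a benzene ring joined through C6. No hydrogen stands on any of the five ring atoms. The benzene carbon next to C6 bears a pyridine ring, joined through a carbon with one further carbon between it and the pyridine nitrogen. No bond of the pyridine ring is on your list of changes.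

Now look at where the broken bonds lie. N5-O2 and C1-O3 both lie in the five-membered ring, so the ring opens at two places and gives two fragments. C6-C7 lies outside that ring and joins it to the benzene ring. How many molecules do you get? One on the left, two on the right. The first is carbon dioxide: C1 keeps its carbonyl oxygen and O2, and O2-C1 rises to a double bond. The second is the isocyanate: C6 now bears N5, and C7-O3 rises to a double bond, so C7 carries N5 and O3 and nothing else.

B3LYP-D3(BJ)/def2-SVP for energies, geometries and harmonic frequencies alike, an ideal gas at 298.15 K and 1 atm; in this class one molecule passes through the saddle point, and barriers count from the reactant at its lowest located minimum. A Gibbs free energy of activation adds to the electronic barrier the changes in zero-point energy, thermal enthalpy and, times minus the temperature, entropy. The barrier goes from 37.8 kcal/mol in electronic energy to 33.9 kcal/mol in free energy: by -3.9 kcal/mol. The entropy term alone comes to -1.6 kcal/mol: a single molecule keeps its translation and nearly all its rotation on the way to the saddle point. Over 233 counted reactions of the class: a median of -4.2 kcal/mol, -4.8 kcal/mol to -3.7 kcal/mol for four in five; here it lies inside that range. Among these reactions a correction of -4.2 kcal/mol brought the electronic barrier to the one in free energy, within a margin of 0.6 kcal/mol, in at least four cases in five. Here: 37.8 kcal/mol less 4.2 kcal/mol leaves 33.6 kcal/mol, against 33.9 kcal/mol computed: 0.3 kcal/mol apart, inside the margin.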